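Let us put on the board what the forecaster could see, and what it had no sight of. It saw the drawn structures, the list of bonds that change, and the question; no energy and no distance. The reactant is `C[C:1](C)=[C:4](N)[O:2][C:8](C)(C)[CH3:9]`, and it falls apart into `[CH2:9]=[C:8](C)C` and `C[CH:1](C)[C:4](N)=[O:2]`. Reading the drawing: O2 links C4 to the quaternary carbon C8, and C9 is one of the methyl carbons on C8, carrying H9. C1-H9 forms, C9-H9 breaks, and C8-O2 breaks. The reacting atoms C1, C4, O2, C8, C9 and H9 make a ring of six at the transition state.

Now the forecast. The forecaster reasoned that the amino group on C4 would push electron density toward C1, so that C1 should be eager to take up the migrating hydrogen. It thought that the fully substituted C8 would leave the bond to oxygen already weakened. The forecaster argued that the amide carbonyl gained in the product should make the step strongly exothermic. From these points it expected a barrier on the low side for a fragmentation of this type. The forecaster inferred that so exothermic a transfer would place the transition state on the reactant side. There it expected a still long contact between C1 and H9 and a carbon-oxygen bond only partly stretched.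

We turn to the geometry of the saddle point. For the migrating hydrogen, the optimised structure has a C1-H9 distance of 1.60 Å at the transition state, against a C1-H9 distance of 1.10 Å at the product end of the path. The blind forecast of 1.50 Å for C1-H9 at the transition state was 0.10 Å too short, which counts as a hit. On its other side, H9 still sits at a C9-H9 distance of 1.25 Å. Next we look at the bond from the quaternary carbon to oxygen, which starts from a C8-O2 distance of 1.46 Å at the reactant end of the path and reaches a C8-O2 distance of 2.14 Å at the transition state. For this distance, the forecast of 1.95 Å for C8-O2 was 0.19 Å too short.

For the climb we need a convention: the level is ωB97M-V/def2-TZVP//B3LYP-D3(BJ)/def2-SVP in the gas phase and the energies are given in electronic energy, unless something else is named; a barrier is counted from the minimum at the reactant end of the path. The calculation finds a barrier in electronic energy above the minimum at the reactant end of the path at ωB97M-V/def2-TZVP//B3LYP-D3(BJ)/def2-SVP in the gas phase that comes to 36.2 kcal/mol. The blind forecast of 31.0 kcal/mol for the barrier in electronic energy above the minimum at the reactant end of the path at ωB97M-V/def2-TZVP//B3LYP-D3(BJ)/def2-SVP in the gas phase was 5.2 kcal/mol too low. Across the whole step we have a -12.2 kcal/mol reaction energy in electronic energy between the minima at the two ends of the path at ωB97M-V/def2-TZVP//B3LYP-D3(BJ)/def2-SVP in the gas phase.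

What remains is how far the bonds have come at the saddle point. A word on the measure: the bond orders are of Wiberg's kind, in the IAO basis and the charges are IAO charges, at B3LYP-D3(BJ)/def2-SVP. Bond by bond, C1-H9 has covered 28% of the way to its product bond order at the transition state, C9-H9 has covered 36% of the way to its product bond order, and C8-O2 has covered 68% of the way to its product bond order. Over the set, the three forming and breaking bonds have made 44% of their change in bond order on average. On where the saddle point lies along the path, the blind forecast that the transition state would be early does not hold: the saddle point is central.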